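I start with the drawing and nothing else. Here is one member of the set, written as a reaction: `O=[N+]([O-])c1ccc([N:9]=[N+:4]=[N-:2])cc1.CC(=O)[C:5](C)=[CH2:7]>>CC(=O)[C@:5]1(C)[N:2]=[N:4][N:9](c2ccc([N+](=O)[O-])cc2)[CH2:7]1`. On one side stands an azide, a chain of three nitrogens. N9 carries the group, N4 sits in the middle and N2 is the open end. On the other side stands the alkene `[CH2:7]=[C:5](C)C(C)=O`. C5 carries a methyl group and an acetyl group. C7 is a plain methylene end with two hydrogens. That alkene is the same in all eight members, and I fix that in my mind.

Now the bonds. Two bonds form, N9-C7 and N2-C5. N9 goes to the methylene end, and N2 goes to the carbon with the acetyl group. The reacting atoms make a ring of five: N9, N4, N2, C5 and C7. C7-C5 drops to a single bond. N9-N4 drops to a single bond too. I commit to this picture for the whole set, since all eight are drawn with the same bonds changing.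

What varies is the group on N9, and that group sits directly on a reacting atom. I sort the eight by what N9 carries. The isopropyl member stands alone, with a saturated carbon on N9: `CC(C)[N:9]=[N+:4]=[N-:2]`. The other seven carry a benzene ring on N9. Four of those have one substituent para to N9: the 4-fluorophenyl, 4-chlorophenyl, 4-cyanophenyl and 4-nitrophenyl members. Two have one substituent meta to N9: the 3-fluorophenyl and 3-cyanophenyl members. In these six rings the carbons next to the one bound to N9 carry hydrogen. The pentafluorophenyl member is different: `[N-:2]=[N+:4]=[N:9]c1c(F)c(F)c(F)c(F)c1F`. Its ring has fluorine on all five free carbons. Two of those fluorines flank the ring carbon bound to N9.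

So what should the barriers do? The forecaster reasoned from the structures alone. The forecaster reasoned that the alkene would be the electron-poor side and that the azide would act as the electron-rich partner. It thought the barrier should climb as the group on N9 pulled electron density off the azide nitrogens. The forecaster argued that an aryl ring would keep the bending of the azide cheap through conjugation with N9. It expected that the isopropyl member would pay for that bending and would have the highest barrier of all eight. Among the rings, the forecaster expected that the 4-fluorophenyl member would be lowest, as the mildest change. The 4-chlorophenyl member and then the 3-fluorophenyl member should come next. The forecaster reasoned that the ortho fluorines would twist the pentafluorophenyl ring out of conjugation with N9 and that this would leave it in the middle. Above it should come the 3-cyanophenyl, 4-cyanophenyl and 4-nitrophenyl members, each expected to pull harder on the azide than the one before.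

Now I go to the calculation. The level is ωB97M-V/def2-TZVP//B3LYP-D3(BJ)/def2-SVP in the gas phase, the energies are given in electronic energy and a barrier is counted from the separated molecules, unless something else is named. The barriers come next, all eight at once. The blind forecast that the barriers would rise in the order the 4-fluorophenyl member, the 4-chlorophenyl member, the 3-fluorophenyl member, the pentafluorophenyl member, the 3-cyanophenyl member, the 4-cyanophenyl member, the 4-nitrophenyl member and the isopropyl member does not hold: in rising order of the barrier in electronic energy above the separated molecules at ωB97M-V/def2-TZVP//B3LYP-D3(BJ)/def2-SVP in the gas phase: the isopropyl member, 15.6 kcal/mol, and the pentafluorophenyl member, 16.3 kcal/mol, about the same; the 4-fluorophenyl member, 17.9 kcal/mol, and the 4-chlorophenyl member, 18.0 kcal/mol, and the 4-cyanophenyl member, 18.0 kcal/mol, and the 4-nitrophenyl member, 18.1 kcal/mol, and the 3-cyanophenyl member, 18.2 kcal/mol, and the 3-fluorophenyl member, 18.2 kcal/mol, about the same. The spread is a range of 2.6 kcal/mol between the lowest and the highest value of the barrier in electronic energy above the separated molecules at ωB97M-V/def2-TZVP//B3LYP-D3(BJ)/def2-SVP in the gas phase in the series.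

I turn to the geometry at the saddle point and take the forming bond at C5 across the set. In rising order of the length of N2-C5 at the transition state: the pentafluorophenyl member, 2.23 Å, and the 3-cyanophenyl member, 2.24 Å, and the 3-fluorophenyl member, 2.24 Å, and the 4-chlorophenyl member, 2.24 Å, and the 4-cyanophenyl member, 2.24 Å, and the 4-fluorophenyl member, 2.24 Å, and the 4-nitrophenyl member, 2.24 Å, about the same; the isopropyl member, 2.30 Å. The other forming bond needs its own look, and I begin with the one member without a ring. N2-C5 at the transition state of the isopropyl member, 2.30 Å, is longer than N9-C7, 2.02 Å. I go on to the para nitro ring. N2-C5 at the transition state of the 4-nitrophenyl member, 2.24 Å, is longer than N9-C7, 2.11 Å. The para fluorine ring is my next check. N2-C5 at the transition state of the 4-fluorophenyl member, 2.24 Å, is longer than N9-C7, 2.07 Å. The ring with five fluorines is my last check on lengths. N9-C7 at the transition state of the pentafluorophenyl member, 2.09 Å, is shorter than N2-C5, 2.23 Å.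

How far have the bonds come by then? The bond orders are of Wiberg's kind, in the IAO basis, at B3LYP-D3(BJ)/def2-SVP. The transition state is early in all eight members. I check the same three groups of drawing again, one at a time. The two forming bonds have made 35% of their change in bond order on average at the transition state of the isopropyl member. The two forming bonds have made 33% of their change in bond order on average at the transition state of the 4-nitrophenyl member. The two forming bonds have made 34% of their change in bond order on average at the transition state of the pentafluorophenyl member.

How evenly do the two forming bonds change? In rising order of the synchronicity at the transition state: the isopropyl member, 0.81; the 3-fluorophenyl member, 0.90, and the 4-chlorophenyl member, 0.90, and the 4-fluorophenyl member, 0.90, and the 3-cyanophenyl member, 0.91, and the 4-cyanophenyl member, 0.92, and the 4-nitrophenyl member, 0.92, and the pentafluorophenyl member, 0.92, about the same.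

One quantity remains, the energy of the whole step from azide and alkene to the ring. I go through the groups as I sorted them at the start. The one alkyl group brings a reaction energy of -29.6 kcal/mol in electronic energy between the separate, relaxed molecules of the two sides at ωB97M-V/def2-TZVP//B3LYP-D3(BJ)/def2-SVP in the gas phase for the isopropyl member. On the para side I start with a reaction energy of -29.8 kcal/mol in electronic energy between the separate, relaxed molecules of the two sides at ωB97M-V/def2-TZVP//B3LYP-D3(BJ)/def2-SVP in the gas phase for the 4-fluorophenyl member. Chlorine in that place brings a reaction energy of -30.1 kcal/mol in electronic energy between the separate, relaxed molecules of the two sides at ωB97M-V/def2-TZVP//B3LYP-D3(BJ)/def2-SVP in the gas phase for the 4-chlorophenyl member. The cyano group there gives a reaction energy of -30.9 kcal/mol in electronic energy between the separate, relaxed molecules of the two sides at ωB97M-V/def2-TZVP//B3LYP-D3(BJ)/def2-SVP in the gas phase for the 4-cyanophenyl member. The nitro group there gives a reaction energy of -31.1 kcal/mol in electronic energy between the separate, relaxed molecules of the two sides at ωB97M-V/def2-TZVP//B3LYP-D3(BJ)/def2-SVP in the gas phase for the 4-nitrophenyl member. On the meta side, fluorine brings a reaction energy of -30.4 kcal/mol in electronic energy between the separate, relaxed molecules of the two sides at ωB97M-V/def2-TZVP//B3LYP-D3(BJ)/def2-SVP in the gas phase for the 3-fluorophenyl member. The cyano group there brings a reaction energy of -30.7 kcal/mol in electronic energy between the separate, relaxed molecules of the two sides at ωB97M-V/def2-TZVP//B3LYP-D3(BJ)/def2-SVP in the gas phase for the 3-cyanophenyl member. The ring with five fluorines brings a reaction energy of -29.2 kcal/mol in electronic energy between the separate, relaxed molecules of the two sides at ωB97M-V/def2-TZVP//B3LYP-D3(BJ)/def2-SVP in the gas phase for the pentafluorophenyl member. Does the reaction energy go along with the barrier here? Among the eight members, in every pair that differs in both, the lower barrier in electronic energy above the separated molecules at ωB97M-V/def2-TZVP//B3LYP-D3(BJ)/def2-SVP in the gas phase goes with the higher reaction energy between the separate, relaxed molecules of the two sides; in five further pairs the barrier differs though the reaction energy does not.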